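Which groups sit on the reacting atoms? The reaction as drawn is `C[n:8]1[n:7][c:6](-c2cccc(F)c2)[o:9][c:3]1=O>>C[N-:8][N+:7]#[C:6]c1cccc(F)c1.O=[C:3]=[O:9]`. A methyl group sits on N8, the one ring nitrogen that carries a substituent; its neighbour N7 carries none. A fluorophenyl group sits on C6, with the fluorine meta to the ring carbon bonded to C6. C3 carries a carbonyl oxygen outside the ring, and O9 carries nothing beyond its two ring bonds.

The step drawn here, read from left to right, is a loss of carbon dioxide from a 1,3,4-oxadiazol-2(3H)-one to a nitrile imine.

How is the reactant built? `C[n:8]1[n:7][c:6](-c2cccc(F)c2)[o:9][c:3]1=O` is a single five-membered ring, closed in the order N8, N7, C6, O9, C3 and back to N8. Its carbon-nitrogen double bond lies between N7 and C6, and C3, the carbonyl carbon, is bonded to both N8 and O9.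

Which bonds change? Two ring bonds break: C6-O9 and N8-C3. Cutting these two divides the ring into two fragments, one with C3, O9 and the carbonyl oxygen, the other with N8, N7 and C6. C3-O9 rises to a double bond, and C6-N7 rises to a triple bond. The methyl group and the fluorophenyl group take part in none of these bond changes as drawn.

What is new in the products? In `O=[C:3]=[O:9]`, C3 stands between two doubly bonded oxygens, O9 being one of them. `C[N-:8][N+:7]#[C:6]c1cccc(F)c1` is an open chain: C6 bears the fluorophenyl group and the triple bond to N7, N7 bears a formal positive charge, and N8, with its methyl group, bears a formal negative charge.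

Counted from the reactant at its lowest located minimum: electronic energies, gas phase, geometries from B3LYP-D3(BJ)/def2-SVP throughout. 60.4 kcal/mol at M06-2X/def2-TZVP, 61.9 kcal/mol at ωB97M-V/def2-TZVP: this step's barrier moves by +1.5 kcal/mol between the two. Among the 82 steps of its class computed alike the median move is +0.8 kcal/mol; between +0.5 kcal/mol and +1.4 kcal/mol lie eight of ten: this step lies over the upper end of that span. In eight of ten or more of these steps the class's median, added to the barrier at M06-2X/def2-TZVP, gave the barrier at ωB97M-V/def2-TZVP to within 0.6 kcal/mol: on a next step of the class computed alike allow for that much. For this step the sum is 61.2 kcal/mol and the barrier at ωB97M-V/def2-TZVP 61.9 kcal/mol: 0.7 kcal/mol apart, outside the allowance; without the median added the miss is 1.5 kcal/mol; this step is itself among the 82 steps counted.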